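`C[N+:3](C)([C@@H:7](C1CCC1)[CH:4]=[CH2:5])[O-:6]`

Start at N3, where you find two methyl groups, the oxygen O6 and the carbon C7, with a formal plus charge on the nitrogen and a formal minus charge on the oxygen. What sits on C7? A cyclobutyl group, a hydrogen and C4, and C4 is joined by a double bond to the methylene end C5. Here is the step as drawn: `C[N+:3](C)([C@@H:7](C1CCC1)[CH:4]=[CH2:5])[O-:6]>>C[N:3](C)[O:6][CH2:5]/[CH:4]=[CH:7]\C1CCC1`.

The step drawn here, read from left to right, is a [2,3]-Meisenheimer rearrangement of an allylic amine oxide.

Which bonds change? C5-O6 forms and C7-N3 breaks, while C5-C4 drops to a single bond and C4-C7 rises to a double bond.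

What would you expect from the structures alone? The forecaster pictured a cyclic transition state with favourable orbital overlap. The forecaster reasoned that the zwitterion was high in energy, so the barrier should sit below that of an ordinary thermal shift. For the far end of the step, the forecaster argued that a neutral product should lie below the zwitterion. It reasoned, mistakenly, that a strong carbon-oxygen bond would replace a weak dative nitrogen-oxygen link (the nitrogen and oxygen stay bonded, and it is the carbon-nitrogen bond that is replaced), and it expected the cis double bond to temper the gain.

So how high is the climb? Fix the terms first: unless something else is named, an energy here is an electronic energy at ωB97M-V/def2-TZVP on geometries from B3LYP-D3(BJ)/def2-SVP in the gas phase and a barrier is counted from the reactant at its lowest located minimum. The calculation places the saddle point at a 25.4 kcal/mol barrier at ωB97M-V/def2-TZVP//B3LYP-D3(BJ)/def2-SVP in the gas phase, in electronic energy, above the reactant at its lowest located minimum. The blind forecast of 20.0 kcal/mol for the barrier in electronic energy above the reactant at its lowest located minimum at ωB97M-V/def2-TZVP//B3LYP-D3(BJ)/def2-SVP in the gas phase lies 5.4 kcal/mol under the calculated value.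

Is that the only number you can call the barrier? Zero-point energy is the vibrational energy that a molecule keeps even in its lowest vibrational state. Count it in, and you arrive at a 24.1 kcal/mol barrier at ωB97M-V/def2-TZVP//B3LYP-D3(BJ)/def2-SVP in the gas phase, in electronic energy with zero-point energy, above the reactant at its lowest located minimum. Next comes enthalpy, with a 24.0 kcal/mol barrier at ωB97M-V/def2-TZVP//B3LYP-D3(BJ)/def2-SVP in the gas phase, in enthalpy, above the reactant at its lowest located minimum. Free energy brings a 24.1 kcal/mol barrier at ωB97M-V/def2-TZVP//B3LYP-D3(BJ)/def2-SVP in the gas phase, in free energy (harmonic, 1 atm), above the reactant at its lowest located minimum. Treat the low modes differently and you have a 24.1 kcal/mol barrier at ωB97M-V/def2-TZVP//B3LYP-D3(BJ)/def2-SVP in the gas phase, in free energy (low modes after Grimme, 1 atm), above the reactant at its lowest located minimum. Change the standard state as well, and the saddle point stands at a 24.1 kcal/mol barrier at ωB97M-V/def2-TZVP//B3LYP-D3(BJ)/def2-SVP in the gas phase, in free energy (low modes after Grimme, 1 M), above the reactant at its lowest located minimum.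

Now keep the geometries and change the method. On the geometries optimised at B3LYP-D3(BJ)/def2-SVP, the saddle point's and those of the minima on both sides, the barrier in electronic energy above the reactant at its lowest located minimum in the gas phase comes to 14.1 kcal/mol at B3LYP-D3(BJ)/def2-SVP, 15.8 kcal/mol at B3LYP-D3(BJ)/6-31G(d), 15.8 kcal/mol at B3LYP-D3(BJ)/def2-TZVP, 23.1 kcal/mol at ωB97X-D/def2-TZVP and 25.4 kcal/mol at ωB97M-V/def2-TZVP. How far does each sit from the level that made the geometries? Take the same functional first: with B3LYP-D3(BJ)/def2-SVP as the reference, B3LYP-D3(BJ)/6-31G(d)//B3LYP-D3(BJ)/def2-SVP gives a barrier, counted from the reactant at its lowest located minimum, that is 1.7 kcal/mol higher, in electronic energy in the gas phase. With another basis set, with B3LYP-D3(BJ)/def2-SVP as the reference, B3LYP-D3(BJ)/def2-TZVP//B3LYP-D3(BJ)/def2-SVP gives a barrier, counted from the reactant at its lowest located minimum, that is 1.7 kcal/mol higher, in electronic energy in the gas phase. With another functional, with B3LYP-D3(BJ)/def2-SVP as the reference, ωB97X-D/def2-TZVP//B3LYP-D3(BJ)/def2-SVP gives a barrier, counted from the reactant at its lowest located minimum, that is 9.0 kcal/mol higher, in electronic energy in the gas phase.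

Where does the step lead? The step shows a -18.4 kcal/mol reaction energy at B3LYP-D3(BJ)/def2-SVP in the gas phase, in electronic energy, between the minima at the two ends of the path. The path has a -14.9 kcal/mol reaction energy at ωB97M-V/def2-TZVP//B3LYP-D3(BJ)/def2-SVP in the gas phase, in electronic energy, between the minima at the two ends of the path. The calculation finds a -11.9 kcal/mol reaction energy at ωB97M-V/def2-TZVP//B3LYP-D3(BJ)/def2-SVP in the gas phase, in electronic energy, between the reactant and the product, each at its lowest located minimum. The blind forecast of -30.0 kcal/mol for the reaction energy in electronic energy between the reactant and the product, each at its lowest located minimum at ωB97M-V/def2-TZVP//B3LYP-D3(BJ)/def2-SVP in the gas phase lies 18.1 kcal/mol under the calculated value.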